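The bonds to be made and broken stand in the labelled reaction `COC(=O)[C:7]#[N+:1][S-:3].CC(C)(C)C(=O)[CH:6]=[CH2:9]>>COC(=O)[C:7]1=[N:1][S:3][C@H:6](C(=O)C(C)(C)C)[CH2:9]1`. As drawn, from left to right, this step is a 1,3-dipolar cycloaddition of a nitrile sulfide to an alkene. Two new bonds form, C7-C9 and S3-C6, and no bond breaks outright. C7-N1 drops from a triple to a double bond, and C9-C6 drops from a double to a single bond. The nitrile sulfide `COC(=O)[C:7]#[N+:1][S-:3]` supplies a chain of three atoms, C7, N1 and S3. N1 bears a formal positive charge, and the terminal atom S3, bonded to N1 alone, bears a formal negative charge. Beyond the chain, C7 has a single substituent, a methyl ester group, whose carbonyl carbon is bonded directly to C7. The alkene `[CH2:9]=[CH:6]C(=O)C(C)(C)C` is a vinyl ketone. C9 is an unsubstituted methylene end, and C6 bears one hydrogen and the carbonyl carbon of a ketone whose other side is a tert-butyl group. The drawn pairing of the ends is definite: the carbon end of the chain, C7, bonds to the methylene end C9, and the sulfur end, S3, bonds to C6, the alkene carbon that holds the ketone. The ester and ketone groups stand unchanged on both sides of the arrow. The product `COC(=O)[C:7]1=[N:1][S:3][C@H:6](C(=O)C(C)(C)C)[CH2:9]1` is a neutral five-membered ring, with the ester group on the ring carbon C7 and the ketone on C6, which is now a stereocentre, drawn in one configuration. Electronic energies in the gas phase, barriers from the complex of the two partners; both levels on geometries from B3LYP-D3(BJ)/def2-SVP. From the separated molecules this step's barrier at B3LYP/def2-SVP reads 6.3 kcal/mol; they first bind to a complex 3.0 kcal/mol below them, and from that complex the barriers here are counted. The depth of the complex is no sharp number here: in a double-zeta basis close partners borrow each other's basis functions, and that lowers both the complex and the transition state by a few kcal/mol against the separated molecules. At B3LYP/def2-SVP this step's barrier is 9.3 kcal/mol, at B3LYP-D3(BJ)/def2-SVP 9.6 kcal/mol: a move by +0.3 kcal/mol. Among the 667 steps of its class computed alike the median move is -2.7 kcal/mol; between -3.8 kcal/mol and -1.2 kcal/mol lie eight of ten: this step lies over the upper end of that span. In eight of ten or more of these steps the class's median, added to the barrier at B3LYP/def2-SVP, gave the barrier at B3LYP-D3(BJ)/def2-SVP to within 1.5 kcal/mol: on a next step of the class computed alike allow for that much. This step's own sum, 6.6 kcal/mol, misses its barrier at B3LYP-D3(BJ)/def2-SVP by 3.0 kcal/mol: more than the allowance; taken as it is, the barrier at B3LYP/def2-SVP misses that at B3LYP-D3(BJ)/def2-SVP by 0.3 kcal/mol; this step is itself among the 667 steps counted.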